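The question asks which bonds change in `COC(=O)[C:2]1=[C:9](Oc2ccccc2)[CH2:3][C:7](=O)[O:5][CH2:4]1>>COC(=O)[C:2]([C:9](Oc1ccccc1)=[CH2:3])=[CH2:4].O=[C:7]=[O:5]` and what barrier the calculation finds for that change. C3-C7 and C4-O5 are the two bonds that have to break, and none has to be made between atoms that stand apart in the reactant. C3-C9 rises to a double bond, C2-C4 rises to a double bond, O5-C7 rises to a double bond, and C9-C2 drops to a single bond. The step drawn here, read from left to right, is a retro-hetero-Diels-Alder loss of carbon dioxide from a 3,6-dihydro-2-pyranone to a diene. The reactant is a six-membered ring of five carbon atoms and one oxygen atom, running C2, C9, C3, C7, O5, C4 and back to C2. The double bond of the ring lies between C2 and C9. C2 bears the methyl ester group outside the ring, and C9 bears the phenoxy group, joined through its oxygen atom. C3 and C4 are methylene carbons with two hydrogen atoms each: C3 stands between C9 and C7, and C4 between C2 and O5. C7 is the carbonyl carbon of the ring ester, with an oxygen atom outside the ring on its double bond. C3-C7 and C4-O5 lie on either side of O5-C7, so C7 and O5 leave the ring still bonded to each other and, with the carbonyl oxygen atom, make up carbon dioxide. What is new in the open-chain diene is its pair of methylene ends, C3 on C9 and C4 on C2, with the phenoxy group on C9 and the methyl ester group on C2. No bond of the phenyl ring or of the methyl ester group changes. Electronic energies in the gas phase, barriers from the reactant at its lowest located minimum; both levels on geometries from B3LYP-D3(BJ)/def2-SVP. Between B3LYP-D3(BJ)/def2-SVP and B3LYP-D3(BJ)/def2-TZVP this step's barrier moves by -3.1 kcal/mol: from 37.0 kcal/mol to 33.9 kcal/mol. Its class, 476 steps computed alike, has a median of -2.9 kcal/mol for that change, with eight of ten from -3.5 kcal/mol to -2.3 kcal/mol: this step lies inside that span. For a next step of this class computed alike: add the class's median to the barrier at B3LYP-D3(BJ)/def2-SVP and allow for 0.6 kcal/mol: so near the sum came to the barrier at B3LYP-D3(BJ)/def2-TZVP in eight of ten or more of these steps. Held against this step: the sum, 34.1 kcal/mol, lies 0.2 kcal/mol from the barrier at B3LYP-D3(BJ)/def2-TZVP, 33.9 kcal/mol: inside the allowance.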